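As drawn, the step `C[C:7](C[CH:3]=[O:5])([OH:1])[CH2:6]N>>C[C:7](C[CH:3]([OH:5])[CH2:6]N)=[O:1]` starts from one molecule that holds a tertiary alcohol carbon and an aldehyde group, with one methylene carbon between them.

Sorted by what happens to the bonds, this step stands with steps that start from one molecule, from two public data sets, recomputed alike, in which likewise a carbon-carbon bond forms, a hydrogen-oxygen bond forms, a carbon-carbon bond breaks, a hydrogen-oxygen bond breaks, a carbon-oxygen single bond becomes a double bond and a carbon-oxygen double bond becomes a single bond. For the class it counts which bonds change and which of them share an atom, nothing else in the molecule; no member has more than 10 non-hydrogen atoms.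

C7 carries four groups: a methyl group, the hydroxyl oxygen O1 with its hydrogen H1, the methylene carbon C6 with a primary amino group on it, and the methylene carbon that links C7 to the aldehyde carbon C3. C3 bears one hydrogen and is doubly bonded to O5. C6-C7 breaks and the new bond C3-C6 forms, which hands the aminomethyl group from C7 to C3. In the same step H1 passes from O1 to O5: O1-H1 breaks and O5-H1 forms. At the saddle point the reacting atoms C3, O5, H1, O1, C7 and C6 form a ring of six atoms. The product is a ketone and a secondary alcohol: C7-O1 rises to a double bond and C3-O5 drops to a single bond, C3 now bears the hydroxyl group and the aminomethyl group, and C7 is the carbonyl carbon between the methyl group and the linking methylene carbon.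

Both barriers are electronic energies in the gas phase, counted from the minimum at the reactant end of the path, on geometries from B3LYP-D3(BJ)/def2-SVP. This step's barrier is 67.9 kcal/mol at M06-2X/def2-TZVP and 68.5 kcal/mol at ωB97M-V/def2-TZVP: it moves by +0.6 kcal/mol. Its class, 178 steps computed alike, has a median of +0.4 kcal/mol for that change, with eight of ten from -0.5 kcal/mol to +2.2 kcal/mol: this step lies inside that span. A small median move, +0.4 kcal/mol: the allowance is what to mind; for a next step computed alike expect the barrier at ωB97M-V/def2-TZVP within 1.8 kcal/mol of its barrier at M06-2X/def2-TZVP plus the class's median: of the steps counted, eight of ten or more bear that out. This step itself: 67.9 kcal/mol at M06-2X/def2-TZVP against 68.5 kcal/mol at ωB97M-V/def2-TZVP, 0.6 kcal/mol apart; with the median added 68.3 kcal/mol, 0.2 kcal/mol apart: within the allowance. This step is itself among the 178 steps counted.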